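How does this diazo compound join the alkyne, and how high is the barrier on the way?

Good question, and we can take it slowly, starting at the reactant end of the path with the two molecules as drawn: `[CH2:2]=[N+:4]=[N-:8].C1COC([C:3]#[CH:7])O1>>C1COC([C:3]2=[CH:7][N:8]=[N:4][CH2:2]2)O1`.

On the left side, `[CH2:2]=[N+:4]=[N-:8]` is a chain of three heavy atoms. C2 carries two hydrogens and a double bond to N4; N4 bears the positive formal charge and a double bond to N8; N8 bears the negative formal charge. Its partner, `C1COC([C:3]#[CH:7])O1`, has a triple bond C3-C7. C7 is the end of the alkyne and carries a hydrogen, while C3 carries a ring that holds two oxygen atoms.

Now read the right side, `C1COC([C:3]2=[CH:7][N:8]=[N:4][CH2:2]2)O1`. C2 is bonded to C3 and N8 to C7, so a new ring closes through C2, C3, C7, N8 and N4. Two bonds form, C2-C3 and N8-C7. C2-N4 drops to a single bond. C3-C7, a triple bond on the left, is a double bond on the right. The ring with the two oxygen atoms is drawn alike on both sides.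

The step drawn here, read from left to right, is a 1,3-dipolar cycloaddition of a diazo compound to an alkyne.

Now we follow the path with the calculation in hand, and two conventions come with it. What follows is electronic energy at B3LYP-D3(BJ)/def2-SVP in the gas phase, with each barrier counted from the complex of the two partners, wherever nothing else is named. Bond orders are Wiberg bond orders in the IAO basis.

Take the two pairs of atoms that the drawing joins, C2 with C3 and N8 with C7, and look at where they stand. 1% into the stretch of the path in which the bonds change, the electronic energy at B3LYP-D3(BJ)/def2-SVP in the gas phase stands at 9.5 kcal/mol above the complex of the two partners; C2-C3 is 2.63 Å long (bond order 0.06), N8-C7 is 2.66 Å long (0.05).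

Where does the transition state lie? The transition state is reached at 31% of the stretch of the path in which the bonds change.

How high is it? The calculation finds a 16.7 kcal/mol barrier above the complex of the two partners, in electronic energy at B3LYP-D3(BJ)/def2-SVP in the gas phase. Beside it stands a 17.9 kcal/mol barrier above the complex of the two partners, in electronic energy at ωB97M-V/def2-TZVP//B3LYP-D3(BJ)/def2-SVP in the gas phase.

How far have the two forming bonds come at that transition state? The two forming bonds have made 26% of their change in bond order at the transition state, on average: by that measure (under 40% early, over 60% late) it is early; where it lies on the way, in per cent of the stretch, is another measure. The path runs in one stage.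

Then look once more at C2-C3 and N8-C7, the two new bonds. 74% into the stretch of the path in which the bonds change, the electronic energy at B3LYP-D3(BJ)/def2-SVP in the gas phase stands at 17.1 kcal/mol below the complex of the two partners; C2-C3 is 1.63 Å long (bond order 0.91), N8-C7 is 1.94 Å long (0.76). The point at 74% of that stretch is not the path's end: its energy stands 34.5 kcal/mol above the minimum at the product end of the path. The step as drawn carries a reaction energy of -51.6 kcal/mol between the minima at the two ends of the path, in electronic energy at B3LYP-D3(BJ)/def2-SVP in the gas phase.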